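Student: Which bonds change when nitrous oxide meets this alkyne, and what do I make of its barrier?

Tutor: The groups at the reacting atoms stand in the drawing: `[N-:3]=[N+:5]=[O:6].c1cc([C:8]#[CH:4])ccn1>>c1cc(-[c:8]2[n:3][n:5][o:6][cH:4]2)ccn1`. As drawn, from left to right, this step is a 1,3-dipolar cycloaddition of nitrous oxide to an alkyne. On the alkyne `[CH:4]#[C:8]c1ccncc1`, C8 carries a pyridine ring, bonded at the ring carbon para to the ring nitrogen, and C4 carries a hydrogen atom; C4-C8 is the triple bond between them. Nitrous oxide, `[N-:3]=[N+:5]=[O:6]`, is an open chain of three atoms: N3 at one end with a formal negative charge, N5 in the middle with a formal positive charge, and O6 at the other end, with the double bonds O6-N5 and N5-N3 along the chain. Two bonds form: O6-C4 joins the oxygen end of the chain to the alkyne carbon with the hydrogen, and N3-C8 joins the nitrogen end to the alkyne carbon with the pyridine ring. The product `c1cc(-[c:8]2[cH:4][o:6][n:5][n:3]2)ccn1` holds a new ring of five atoms, with C4-C8, O6-N5 and N5-N3 among its bonds, and it carries no formal charge. A barrier is counted from the separated molecules; the level is B3LYP-D3(BJ)/def2-SVP throughout, and the kind of energy is electronic; a solvent model enters by single points alone, on the geometries optimised in the gas phase. This step's barrier stands at 26.4 kcal/mol in a conductor-like polarizable continuum model of acetonitrile and at 25.2 kcal/mol in the SMD (solvation model based on density) continuum model of acetonitrile: a change of -1.2 kcal/mol. With 99 steps of this class counted, the barrier shifts by a median of -1.1 kcal/mol, in eight of ten steps by -1.2 kcal/mol to -0.7 kcal/mol; this step is one of the counted; it lies at the lower edge of that span. Should a further step of the class come up, its barrier in the conductor-like model of acetonitrile less 1.1 kcal/mol stands for the one in the SMD model of acetonitrile, plus or minus 0.4 kcal/mol, the farthest that the span runs from its median; the margin tells how well the one model's barrier can stand in for the other's, nothing on either model's accuracy. Taking this step as the case, 26.4 kcal/mol less 1.1 kcal/mol is 25.3 kcal/mol, and the calculation in the SMD model of acetonitrile has 25.2 kcal/mol; the two lie 0.1 kcal/mol apart, inside the margin; without the 1.1 kcal/mol of the rule the gap is 1.2 kcal/mol.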